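The forecaster looked at the two starting molecules and thought at once that they should suit each other. The step as drawn is `C1CC1[C:3]([CH:7]=[CH2:6])=[CH2:4].O=C[C:9](F)=[CH2:1]>>O=C[C@:9]1(F)[CH2:4][C:3](C2CC2)=[CH:7][CH2:6][CH2:1]1`. As drawn, from left to right, this step is a Diels-Alder reaction. Partner A is `[CH2:6]=[CH:7][C:3](=[CH2:4])C1CC1`, which bears C3, C4, C6 and C7, and partner B is `[CH2:1]=[C:9](F)C=O`, which bears C1 and C9. In partner A the cyclopropyl group stands on C3, an inner carbon of the diene chain, and C4 and C6 are the two methylene ends. In partner B, C9 carries a fluorine and the formyl group, and C1 is a methylene end. Two new carbon-carbon bonds must form, C6-C1 and C4-C9, and a six-membered ring closes in the product. C3-C7 rises to a double bond, while C3-C4, C6-C7 and C1-C9 each drop to a single bond.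

The forecaster reasoned that the aldehyde group would make partner B a good acceptor, and that the cyclopropyl group would make partner A a weak donor. It judged the joining of C4 to C9 to be the less favoured way round, and it expected a barrier raised on that account. The cost of bringing two molecules together should add to the climb as well. The forecaster concluded with one figure for the free-energy barrier on these items.

The forecaster expected the two forming bonds to be unequal. It reasoned that C4-C9 would be the longer bond, since it would be the poorer electronic match at a substituted carbon. It reasoned that C6-C1, between two unhindered methylene ends, would be the shorter one. The forecaster pictured both bonds as still beyond bonding distance yet under way, and it concluded that the transition state would be central.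

The calculation comes next, and the height of the climb is the place to start. Here the level is ωB97M-V/def2-TZVP//B3LYP-D3(BJ)/def2-SVP in the gas phase, energies are told in free energy (harmonic, 1 atm) and a barrier is measured from the separated molecules, save where something else is named. Keeping the structures of the saddle point and of the minima on both sides as B3LYP-D3(BJ)/def2-SVP gave them, the barrier in free energy (harmonic, 1 atm) above the separated molecules in the gas phase is 23.7 kcal/mol at B3LYP-D3(BJ)/def2-SVP, 27.4 kcal/mol at B3LYP-D3(BJ)/def2-TZVP, 24.7 kcal/mol at PBE0-D3(BJ)/def2-TZVP, 28.9 kcal/mol at ωB97X-D/def2-SVP and 31.6 kcal/mol at ωB97M-V/def2-TZVP. The blind forecast of 29.5 kcal/mol for the barrier in free energy (harmonic, 1 atm) above the separated molecules at ωB97M-V/def2-TZVP//B3LYP-D3(BJ)/def2-SVP in the gas phase was 2.1 kcal/mol too low.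

Part of that climb goes into reshaping the molecules themselves. Bending them into their saddle-point shapes has a price, and the electronic distortion energy of partner A at B3LYP-D3(BJ)/def2-SVP in the gas phase, 18.2 kcal/mol, is larger than that of partner B, 9.0 kcal/mol. Once bent, the two meet with an electronic interaction energy of -18.0 kcal/mol between the two distorted partners at the transition state at B3LYP-D3(BJ)/def2-SVP in the gas phase. Across the whole step the balance is a reaction energy that comes to -32.4 kcal/mol between the separate, relaxed molecules of the two sides, in free energy (harmonic, 1 atm) at ωB97M-V/def2-TZVP//B3LYP-D3(BJ)/def2-SVP in the gas phase.

Now the geometry of the saddle point, one new bond at a time. The optimised structure has C6-C1 at 2.09 Å at the transition state. The forecast of 2.15 Å for C6-C1 was 0.06 Å too long, which counts as a hit. The second new bond stands with C4-C9 at 2.52 Å. The forecast of 2.45 Å for C4-C9 was 0.07 Å too short, which counts as a hit. In the closed ring the calculation has C6-C1 at 1.55 Å at the product end of the path and C4-C9 at 1.54 Å.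

Lengths are one measure of how far the atoms have gone, and bonding itself is another. Bond orders are Wiberg bond orders in the IAO basis and charges are IAO charges, at B3LYP-D3(BJ)/def2-SVP. The new bonds carry a C6-C1 bond order of 0.45 at the transition state and a C4-C9 bond order of 0.21. Within partner A the saddle point has a C7-C3 bond order of 1.31, a C6-C7 bond order of 1.47 and a C3-C4 bond order of 1.53. The alkene of partner B shows a C1-C9 bond order of 1.42. The path has a single stage. Along it, C6-C1 has covered 44% of the way to its product bond order at the transition state, while C4-C9 has covered 22% of the way to its product bond order. The two forming bonds have made 33% of their change in bond order on average. As for where the saddle point lies on the path, the blind forecast that the transition state would be central does not hold: the transition state is early.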